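We begin with the ring of six atoms in which the bonds change, and we write the step out in full: `CC(C)C[N+:2]([B-:4](Cl)(Cl)[CH2:7][CH:1]=[CH2:8])=[CH2:3]>>CC(C)C[N:2]([B:4](Cl)Cl)[CH2:3][CH2:8][CH:1]=[CH2:7]`. We walk round it in the reactant. C3 is double-bonded to N2, N2 carries B4, B4 carries C7, C7 is joined to C1, and C1 is double-bonded to C8. N2 bears the formal plus charge and B4 the formal minus. Outside the ring, N2 holds an isobutyl group and B4 holds two chlorines.

The step drawn here, read from left to right, is a transfer of the allyl group from boron to the imine carbon within the adduct of an allylborane with an imine, over a ring of six, giving an aminoborane.

Reading across to the product, C8-C3 forms and C7-B4 breaks. C1-C7 rises to a double bond, C8-C1 drops to a single bond, and N2-C3 drops to a single bond as well. B4-N2 is drawn single on both sides, with the formal charges gone from the product. How close are C8 and C3 at the saddle point, and how far has B4 let go of C7? Does anything stop along the way, or does the path run straight through?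

We start from the reactant, with C7-B4 measuring 1.63 Å at the reactant end of the path. The optimised saddle point has C8-C3 at 2.08 Å and C7-B4 at 1.96 Å at the transition state, and the ring atoms there lie roughly as in the boat form of cyclohexane. For comparison, the product end has C8-C3 measuring 1.54 Å at the product end of the path. What motion carries the structure across? The saddle point has a single imaginary frequency of 476i cm-1. In that mode, C8-C3 makes up 49% of the stretching of the two forming and breaking bonds in the imaginary mode, and C7-B4 makes up 51% of the stretching of the two forming and breaking bonds in the imaginary mode.

How far has each bond come? The charges are IAO charges and the bond orders are of Wiberg's kind, in the IAO basis, at B3LYP-D3(BJ)/def2-SVP. In these terms, C8-C3 stands at 47% of its change in bond order at the transition state, and C7-B4 stands at 40% of its change in bond order. The underlying values are a C8-C3 bond order of 0.47 and a C7-B4 bond order of 0.54. Round the rest of the ring we find a C1-C7 bond order of 1.38 and a C8-C1 bond order of 1.44. On the nitrogen side stand an N2-C3 bond order of 1.36 and a B4-N2 bond order of 0.99. Where between reactant and product does the saddle point lie? Taking the two main bonds, on average the two forming and breaking bonds stand at 44% of their change in bond order. In the calculation, this is a central transition state, and the path runs in one stage.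

Does the charge move at the atoms that meet? We set C3 with a charge of -0.05 e at the reactant end of the path beside C3 with a charge of -0.10 e at the transition state. Its partner offers C8 with a charge of -0.31 e at the reactant end of the path beside C8 with a charge of -0.31 e at the transition state.

How high is the climb, and where does the step end? Energies are given in electronic energy at ωB97M-V/def2-TZVP//B3LYP-D3(BJ)/def2-SVP in the gas phase and a barrier is counted from the minimum at the reactant end of the path, unless something else is named. The calculation gives a 17.2 kcal/mol barrier in electronic energy above the minimum at the reactant end of the path at ωB97M-V/def2-TZVP//B3LYP-D3(BJ)/def2-SVP in the gas phase. The step closes with a reaction energy that comes to -22.0 kcal/mol in electronic energy between the minima at the two ends of the path at ωB97M-V/def2-TZVP//B3LYP-D3(BJ)/def2-SVP in the gas phase.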